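`C[C:6]1=[C:1](c2ccccc2F)[CH2:4][N:3]=[N:5][CH2:9]1`

Two methylene groups, C4 and C9, carry the ring nitrogens N3 and N5, and the neighbouring ring carbons carry the substituents: an ortho-fluorophenyl group on C1, next to C4, and a methyl group on C6, next to C9; the reaction as drawn is `C[C:6]1=[C:1](c2ccccc2F)[CH2:4][N:3]=[N:5][CH2:9]1>>C[C:6]([C:1](c1ccccc1F)=[CH2:4])=[CH2:9].[N:3]#[N:5]`. As drawn, from left to right, this step is a retro-Diels-Alder loss of dinitrogen from a 3,6-dihydropyridazine to a diene. The reactant `C[C:6]1=[C:1](c2ccccc2F)[CH2:4][N:3]=[N:5][CH2:9]1` is a six-membered ring with two adjacent nitrogens. Its atoms run C6, C1, C4, N3, N5, C9 and back to C6. Within it, N3 and N5 share a double bond, and C1 and C6 share the other double bond. On the product side stand two separate molecules. One is dinitrogen, `[N:3]#[N:5]`, which contains N3 and N5 and no carbon. The other is the open-chain diene `[CH2:9]=[C:6](C)[C:1](=[CH2:4])c1ccccc1F`, with a methylene end at C4 and another at C9, the aryl group on C1 and the methyl group on C6. Two bonds break: C4-N3 and C9-N5. Between the labelled atoms no new connection appears. C4-C1 rises to a double bond, and C6-C9 rises to a double bond. C1-C6 drops to a single bond. N5-N3 rises to a triple bond. Each reaction energy is taken between the separate, relaxed molecules of the two sides; one set of geometries, optimised at B3LYP-D3(BJ)/def2-SVP, serves both levels; electronic energies in the gas phase are used throughout. From B3LYP-D3(BJ)/def2-SVP to B3LYP-D3(BJ)/def2-TZVP this step's reaction energy goes from -28.2 kcal/mol to -34.7 kcal/mol: the reaction energy shifts by -6.5 kcal/mol. In this class, with 345 steps counted, the same change of level shifts the reaction energy by -6.1 kcal/mol in the median, by -6.6 kcal/mol to -5.5 kcal/mol in eight of ten; this step, one of those counted, lies inside that span. For a further step in this class, the reaction energy at B3LYP-D3(BJ)/def2-TZVP is estimated as the one at B3LYP-D3(BJ)/def2-SVP less 6.1 kcal/mol, give or take 0.6 kcal/mol, that span's farthest reach from its median; the margin tells how well the one level can stand in for the other in this class, not how accurate either is. On this step: -28.2 kcal/mol less 6.1 kcal/mol gives -34.3 kcal/mol; at B3LYP-D3(BJ)/def2-TZVP the calculation gives -34.7 kcal/mol; the two values lie 0.4 kcal/mol apart, inside the margin.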